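At the reactant end of the path the two partners carry the bonds of their drawn structures, and the reaction as drawn is this: `CC[C:5]#[N+:7][S-:3].C1CC[C:9](=[O:1])C1>>CC[C:5]1=[N:7][S:3][O:1][C:9]12CCCC2`. One partner, `CC[C:5]#[N+:7][S-:3]`, is a chain of three atoms on an ethyl group: C5 bears the ethyl group and is triple-bonded to N7, N7 carries the positive charge, and S3, joined to N7, carries the negative charge. The other partner, `[O:1]=[C:9]1CCCC1`, is a five-membered ring with one carbonyl group. C9 is its carbonyl carbon and O1 its oxygen.

As drawn, from left to right, this step is a 1,3-dipolar cycloaddition of a nitrile sulfide to a carbonyl group. This way round is one of two ways in which these two partners could add; calculation alone does not settle which way such partners take in an experiment.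

Read against the drawn product, `CC[C:5]1=[N:7][S:3][O:1][C:9]12CCCC2`, the structures name the bonds that must form: C5-C9 and S3-O1. The two ends of the chain, C5 and S3, meet the two atoms of the carbonyl group, C9 and O1, so a new ring closes through C5, N7, S3, O1 and C9. C9-O1 drops to a single bond, and C5-N7 stands as a double bond in the drawn product. The product as drawn holds two five-membered rings that share one carbon. The ethyl group and the ring methylene groups keep their places in the drawing.

From here on, unless the sentence names something else, read every energy as electronic energy at B3LYP-D3(BJ)/def2-SVP in the gas phase and every barrier as measured from the complex of the two partners. Throughout, bond orders are Wiberg bond orders in the IAO basis and charges are IAO charges.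

Where does the transition state lie? 46% of the stretch of the path in which the bonds change lies before the transition state. At that place the bonds to read are C5-C9 and S3-O1. 46% of the way along the stretch of the path in which the bonds change, the electronic energy at B3LYP-D3(BJ)/def2-SVP in the gas phase lies 26.3 kcal/mol above the complex of the two partners; C5-C9 measures 1.99 Å (bond order 0.44), S3-O1 measures 2.43 Å (0.28).

How high is the barrier at this transition state? The climb comes out as a barrier of 26.3 kcal/mol at B3LYP-D3(BJ)/def2-SVP in the gas phase, in electronic energy, above the complex of the two partners. Beside it stands a barrier of 29.3 kcal/mol at ωB97M-V/def2-TZVP//B3LYP-D3(BJ)/def2-SVP in the gas phase, in electronic energy, above the complex of the two partners.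

Is this transition state early or late? Early or late is judged here by the bond orders: on average the two forming bonds have come 39% of their way at the transition state (early under 40%, late over 60%), which makes it early; the place on the way, in per cent of the stretch, is a second measure. Along the path the bonds change in one stage.

Beyond the transition state, what do C5-C9 and S3-O1 measure? 74% of the way along the stretch of the path in which the bonds change, the electronic energy at B3LYP-D3(BJ)/def2-SVP in the gas phase lies 15.8 kcal/mol above the complex of the two partners; C5-C9 measures 1.63 Å (bond order 0.86), S3-O1 measures 2.20 Å (0.60). From the point at 74% of that stretch the energy has 21.0 kcal/mol yet to fall to the minimum at the product end of the path. Overall the step has a -5.2 kcal/mol reaction energy at B3LYP-D3(BJ)/def2-SVP in the gas phase, in electronic energy, between the minima at the two ends of the path. This step's reaction energy is better taken from ωB97M-V/def2-TZVP, which on the same geometries gives -17.2 kcal/mol.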